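Student: What changes between the two sides of `C[C:3](=[O:7])[C@H:1](C(F)F)[SiH:4](C)C>>C/[C:3]([O:7][SiH:4](C)C)=[CH:1]\C(F)F`?

Tutor: Let us take it slowly, beginning with the groups on the left side, `C[C:3](=[O:7])[C@H:1](C(F)F)[SiH:4](C)C`. C1 carries a hydrogen, a difluoromethyl group and a dimethylsilyl group, and its remaining bond goes to C3, the carbonyl carbon of an acetyl group.

As drawn, from left to right, this step is a 1,3-shift of a silyl group from carbon to oxygen.

The reactant is a ketone, in which C3 holds a methyl group and a double bond to O7. Si4 has one hydrogen beside its two methyl groups, and its fourth bond goes to C1, which is drawn as a stereocentre. The product, `C/[C:3](=[CH:1]\C(F)F)[O:7][SiH:4](C)C`, is a silyl enol ether. Si4 passes from C1 to O7: Si4-O7 forms and Si4-C1 breaks. C1-C3 rises to a double bond, and C3-O7 drops to a single bond. O7 now links C3 to Si4. C1 keeps its hydrogen and its difluoromethyl group and is no longer a stereocentre. Across the new double bond, the difluoromethyl group on C1 and the methyl group on C3 stand on the same side as drawn.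

All energies are electronic energies in the gas phase; one set of geometries, optimised at B3LYP-D3(BJ)/def2-SVP, serves both levels; reaction energies are differences between the reactant and the product, each at its lowest located minimum.

For this step the calculation gives a reaction energy of -9.9 kcal/mol at M06-2X/def2-TZVP and of -7.3 kcal/mol at ωB97M-V/def2-TZVP; that is a shift of +2.6 kcal/mol.

Over 203 counted steps of this class, the shift has a median of +2.9 kcal/mol, eight of ten from +2.5 kcal/mol to +3.4 kcal/mol; this step, one of those counted, lies inside that span.

With a further step of this class in hand, its reaction energy at M06-2X/def2-TZVP plus 2.9 kcal/mol stands for the one at ωB97M-V/def2-TZVP, allowing 0.5 kcal/mol, that span's farthest reach from its median; the margin tells how well the one level can stand in for the other in this class, not how accurate either is.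

This step by the rule: -9.9 kcal/mol plus 2.9 kcal/mol comes to -7.0 kcal/mol; at ωB97M-V/def2-TZVP the calculation gives -7.3 kcal/mol; the difference, 0.3 kcal/mol, is inside the margin.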